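`COC(=O)[C:5]1=[CH:1][CH:2]=[CH:7][CH2:4][S:8]1>>COC(=O)[C:5](/[CH:1]=[CH:2]\[CH:7]=[CH2:4])=[S:8]`

`COC(OC)[C:5]1=[CH:1][CH:2]=[CH:7][CH2:4][S:8]1>>COC(OC)[C:5](/[CH:1]=[CH:2]\[CH:7]=[CH2:4])=[S:8]`

One class holds both reactions shown: taken from left to right as drawn, either one is a six-electron ring opening of a 2H-thiopyran, in which the bond from sulfur to the saturated ring carbon breaks, to an open-chain thiocarbonyl compound with a cis middle double bond.

A single group is changed between the two structures: the methoxycarbonyl member has a methoxycarbonyl group on C5, and the dimethoxymethyl member has a dimethoxymethyl group on that same atom. The left-hand side of each reaction is one molecule holding a six-membered ring of one sulfur atom and five carbon atoms. The right-hand side is one open chain, with sulfur at one end and a methylene group at the other. S8-C4 breaks in both members, so the ring is gone. S8-C5, C2-C1 and C4-C7 each rise to a double bond. C7-C2 and C1-C5 each drop to a single bond. The changed group sits directly on C5, an atom whose bonds change. On the left-hand side, C5 is the ring carbon joined to S8 by a single bond and to C1 by a double bond. On the right-hand side, C5 is the thiocarbonyl carbon, joined to S8 by a double bond and to C1 by a single bond, and the group stands on it as a branch of the chain.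

Lower means more negative or less positive, and a lower member is named only where the two differ by more than 1.0 kcal/mol; the same structures, optimised at B3LYP-D3(BJ)/def2-SVP, are used for both kinds of energy, and the harmonic frequencies come from that level; both reaction energies are defined alike: the difference between the reactant and the product, each at its lowest located minimum, with the left-hand side subtracted; the four reaction energies are computed at B3LYP-D3(BJ)/def2-SVP for the gas phase; each free energy is that of ideal gases at 1 atm and 298.15 K.

In electronic energy the methoxycarbonyl member shows a reaction energy of 19.2 kcal/mol, the dimethoxymethyl member one of 15.9 kcal/mol, so that the dimethoxymethyl member lies 3.3 kcal/mol lower.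

The methoxycarbonyl member has a reaction energy of 16.5 kcal/mol in free energy, the dimethoxymethyl member one of 12.9 kcal/mol; the difference comes to 3.6 kcal/mol, and the lower value belongs to the dimethoxymethyl member.

The difference, the dimethoxymethyl member's reaction energy less the methoxycarbonyl member's, is itself a reaction energy: that of a formal exchange, the dimethoxymethyl member's reaction run forwards and the methoxycarbonyl member's run backwards.

On going from electronic energy to free energy the reaction energy of the methoxycarbonyl member shifts by -2.7 kcal/mol, the one of the dimethoxymethyl member by -3.0 kcal/mol; the difference between the two changes by 0.3 kcal/mol, from -3.3 kcal/mol to -3.6 kcal/mol.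

In this class, where 222 pairs of 205 reactions are counted, this change of the kind of energy shifts a reaction energy by 2.8 kcal/mol and the difference within a pair by 0.3 kcal/mol, median sizes; in eight pairs out of ten the difference changes by at most 0.6 kcal/mol; for the 181 pairs that can be ranked in electronic energy, the ranking in free energy is the same in 171, reversed in none and too close to call in 10; this pair was itself counted.

For a pair of the class that was not counted, no correction is applied: the difference in electronic energy is taken over in free energy, and eight times out of ten that misses by 0.6 kcal/mol or less; in 171 of the 181 ranked pairs the lower member stays the same; single reaction energies are shifted at least twice as much, 2.8 kcal/mol against 0.3 kcal/mol in the median; what is measured is the change of the kind of energy, not the error of the harmonic treatment.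

This pair's own difference changes by 0.3 kcal/mol between the two settings, within the rule's 0.6 kcal/mol; in electronic energy as in free energy, the lower reaction energy belongs to the dimethoxymethyl member.

How often such an estimate holds was counted on some computed cases of the class; for further cases it may hold less often.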